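`C[C:5]#[N+:4][O-:3].CCN(C)[C:8]#[N:6]`

What does one methyl group on C5 do to this ring closure? I write the reaction down: `C[C:5]#[N+:4][O-:3].CCN(C)[C:8]#[N:6]>>CCN(C)[c:8]1[o:3][n:4][c:5](C)[n:6]1`. That is the methyl member. The hydrogen member swaps the left-hand molecule for `[CH:5]#[N+:4][O-:3]`, and the partner `CCN(C)[C:8]#[N:6]` stays the same. Now I read the atoms. C5 carries the group that varies. C5 is bonded to N4, and N4 to O3, with a plus charge drawn on N4 and a minus charge on O3. In the partner, C8 and N6 share a triple bond. Two bonds form: C5-N6 and O3-C8. The product ring has five atoms. I commit to this: the change sits directly on an atom that gains a bond.

Three questions are open. How does the barrier respond? Which of the new bonds shows a change at the transition state? Do the charges on the reacting atoms differ?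

I take the barrier now, and energies are given in electronic energy at ωB97M-V/def2-TZVP//B3LYP-D3(BJ)/def2-SVP in the gas phase, unless something else is named, and a barrier is counted from the separated molecules. For this pair, going from the hydrogen member to the methyl member lowers the barrier in electronic energy above the separated molecules at ωB97M-V/def2-TZVP//B3LYP-D3(BJ)/def2-SVP in the gas phase by 2.5 kcal/mol, from 13.9 kcal/mol to 11.4 kcal/mol.

Next I look inside each transition state. Bond orders are Wiberg bond orders in the IAO basis and charges are IAO charges, at B3LYP-D3(BJ)/def2-SVP. On the position along the path, the transition state is early in both members. The varied group stands on C5. I take C5-N6 now. C5-N6 at the transition state of the methyl member, 2.04 Å, is longer than that bond at the transition state of the hydrogen member, 1.98 Å. Then I turn to the other new bond, O3-C8. O3-C8 at the transition state of the hydrogen member, 2.53 Å, is longer than that bond at the transition state of the methyl member, 2.36 Å.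

Charges are my next stop, on the two atoms of C5-N6. The charge on C5 at the transition state of the hydrogen member, -0.05 e, is more negative than that at the transition state of the methyl member, 0.13 e. At the other end of that bond, the charge on N6 at the transition state of the methyl member, -0.35 e, is more negative than that at the transition state of the hydrogen member, -0.31 e. Two reacting atoms remain, O3 and C8. The two members are about the same in the charge on O3 and the charge on C8, all at the transition state.

Where does the step end? I compare the two products with their starting molecules. The reaction energy in electronic energy between the separate, relaxed molecules of the two sides at ωB97M-V/def2-TZVP//B3LYP-D3(BJ)/def2-SVP in the gas phase for the hydrogen member, -68.3 kcal/mol, and that for the methyl member, -69.2 kcal/mol, are about the same.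

I make one more check on the barriers. The barrier in electronic energy above the separated molecules at B3LYP-D3(BJ)/def2-SVP in the gas phase for the methyl member, 8.2 kcal/mol, is lower than that for the hydrogen member, 9.5 kcal/mol.

Which distance at the transition state goes with the barrier in this pair?

In this pair the lower barrier in electronic energy above the separated molecules at ωB97M-V/def2-TZVP//B3LYP-D3(BJ)/def2-SVP in the gas phase goes with the shorter O3-C8 distance at the transition state.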